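A: Start from the drawing, `C=[C:8](C)[CH2:4][C:6](=O)[O:1]C`. C8 is an alkene carbon that carries a methyl group and a terminal methylene end. It is joined to the methylene carbon C4. C4 is joined to the ester carbonyl carbon C6, and C6 carries the methoxy oxygen O1.

B: And the products?

A: `O=[C:6]=[CH2:4]` and `C=[C:8](C)[O:1]C`. So C8-O1 forms, C4-C8 breaks and C6-O1 breaks, while C4-C6 rises to a double bond. The reacting atoms C4, C6, O1 and C8 form a ring of four atoms at the transition state.

B: What would one expect from the structures alone?

A: The forecaster reasoned that a four-centre rearrangement with no six-atom alternative would be costly. It reasoned further that the products should lie above the reactant, and it expected the climb to be high for both reasons.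

B: And the sequence?

A: The forecaster thought that the ester carbon-oxygen bond could loosen on its own. It reasoned that this would push electron density onto O1, so that O1 would reach for C8 only once partly detached. The forecaster concluded that C6-O1 would change before C8-O1.

B: Position of the saddle point?

A: The forecaster argued that a transition state on a path to products of greater energy should look like them, and it expected a late one. It pictured the cleavage of C4-C8 trailing beyond the saddle point, which should give the path two stages.

B: Then follow the path. Conventions before anything else.

A: For the energies, what follows is electronic energy at B3LYP-D3(BJ)/def2-SVP in the gas phase wherever nothing else is named, with each barrier counted from the minimum at the reactant end of the path. For the bonds, the bond orders are of Wiberg's kind, in the IAO basis.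

B: Where do the four ring atoms stand at the start of the stretch?

A: Look at the gap between O1 and C8 and at the two bonds that are to go: 3% into the stretch of the path in which the bonds change, the electronic energy at B3LYP-D3(BJ)/def2-SVP in the gas phase stands at 42.1 kcal/mol above the minimum at the reactant end of the path; C8-O1 is 2.10 Å long (bond order 0.05), C4-C8 is 1.73 Å long (0.93), C6-O1 is 1.36 Å long (1.02).

B: Where along that stretch is the top?

A: In the calculation, the transition state comes at 40% of the stretch of the path in which the bonds change.

B: How high is it?

A: The path's own level has a barrier of 94.7 kcal/mol in electronic energy above the minimum at the reactant end of the path at B3LYP-D3(BJ)/def2-SVP in the gas phase. A second level on the same geometry yields a barrier of 98.0 kcal/mol in electronic energy above the minimum at the reactant end of the path at ωB97M-V/def2-TZVP//B3LYP-D3(BJ)/def2-SVP in the gas phase.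

B: Against the advance estimate?

A: On the height, the blind forecast of 58.0 kcal/mol for the barrier in electronic energy above the minimum at the reactant end of the path at B3LYP-D3(BJ)/def2-SVP in the gas phase was 36.7 kcal/mol too low.

B: Now look beyond the top. What of the new bond to oxygen, and of the two old bonds?

A: Take the next point past the saddle: 51% into the stretch of the path in which the bonds change, the electronic energy at B3LYP-D3(BJ)/def2-SVP in the gas phase stands at 88.9 kcal/mol above the minimum at the reactant end of the path; C8-O1 is 1.58 Å long (bond order 0.74), C4-C8 is 2.24 Å long (0.20), C6-O1 is 1.62 Å long (0.55).

B: Can each bond be given a midpoint of its own?

A: Yes, for the three that are made or lost. C4-C8 reaches half of its change at 35% of the stretch of the path in which the bonds change, and C8-O1 reaches half of its change at 39% of that stretch. For the ester bond, C6-O1 reaches half of its change at 51% of that stretch. The guess that the cleavage of C4-C8 would trail does not hold: its midpoint comes first of the three, before the saddle point.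

B: Does that fix which oxygen bond moves before the other?

A: The blind forecast that C6-O1 would change before C8-O1 along the path has the numbers leaning against it: they put C8-O1 ahead, though not by enough on every measure for a firm call.

B: And the character of the saddle point?

A: As to where it sits, the forecast that the transition state would be late does not hold: judged by how far the bond changes have come, the transition state is central.

B: That leaves the number of stages.

A: Regarding the course of the path as a whole, the forecast that the path would run in two stages does not hold: the path runs in one stage.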